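What is the barrier of this step, and which of its many numbers do I quote?

Let us start from the drawing: `O=c1o[cH:3][cH:5][cH:1][cH:9]1.CCOC(=O)/[CH:4]=[CH:7]/C>>CCOC(=O)[C@H:4]1[C@H:3]2OC(=O)[C@H:9]([CH:1]=[CH:5]2)[C@@H:7]1C`. In the ring on the left, C3 sits next to the ring oxygen and C9 next to the ring carbonyl carbon. In the alkene partner, C4 carries the ethyl ester group and C7 carries a methyl group. Two bonds form, C3-C4 and C9-C7. C1-C5 rises to a double bond, while C5-C3, C9-C1 and C7-C4 each drop to a single bond.

The step drawn here, read from left to right, is a Diels-Alder reaction of a 2-pyrone with an alkene.

From the structures alone, the forecaster reasoned that the ring would have to sacrifice its cyclic delocalization at the transition state. It expected the ring to react more reluctantly than an open-chain diene. The forecaster reasoned that the ester group on C4 would lower the empty orbital of the alkene and help the pairing with C3. It thought the methyl group on C7 would partly cancel that help. For the overall energy, the forecaster reasoned that trading two pi bonds for two sigma bonds would pay off, and that the lost delocalization and the new bicyclic lactone frame would take part of that gain back.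

Now to the numbers. Barriers are counted from the separated molecules; unless something else is named they are given in electronic energy, in the gas phase, at ωB97M-V/def2-TZVP//B3LYP-D3(BJ)/def2-SVP. The calculation finds a barrier in electronic energy above the separated molecules at ωB97M-V/def2-TZVP//B3LYP-D3(BJ)/def2-SVP in the gas phase that comes to 19.1 kcal/mol. The blind forecast of 27.0 kcal/mol for the barrier in electronic energy above the separated molecules at ωB97M-V/def2-TZVP//B3LYP-D3(BJ)/def2-SVP in the gas phase lies 7.9 kcal/mol over the calculated value.

That is the bare electronic figure, so let us go through the other kinds of energy one at a time. Zero-point energy is the vibrational energy that a molecule retains even at absolute zero. With it, the saddle point stands at a barrier in electronic energy with zero-point energy above the separated molecules at ωB97M-V/def2-TZVP//B3LYP-D3(BJ)/def2-SVP in the gas phase that comes to 20.8 kcal/mol. Going from electronic energy to electronic energy with zero-point energy at B3LYP-D3(BJ)/def2-SVP in the gas phase raises the barrier, counted from the separated molecules, by 1.7 kcal/mol. The next kind has a barrier in enthalpy above the separated molecules at ωB97M-V/def2-TZVP//B3LYP-D3(BJ)/def2-SVP in the gas phase that comes to 19.9 kcal/mol. Going from electronic energy to enthalpy at B3LYP-D3(BJ)/def2-SVP in the gas phase moves the barrier, counted from the separated molecules, by 0.8 kcal/mol, which counts as about the same.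

Free energy comes next, and here the step shows a barrier in free energy (harmonic, 1 atm) above the separated molecules at ωB97M-V/def2-TZVP//B3LYP-D3(BJ)/def2-SVP in the gas phase that comes to 35.2 kcal/mol. Going from electronic energy to free energy (harmonic, 1 atm) at B3LYP-D3(BJ)/def2-SVP in the gas phase raises the barrier, counted from the separated molecules, by 16.1 kcal/mol. Turning to the low modes, we reach a barrier in free energy (low modes after Grimme, 1 atm) above the separated molecules at ωB97M-V/def2-TZVP//B3LYP-D3(BJ)/def2-SVP in the gas phase that comes to 35.5 kcal/mol. The standard state is the remaining choice, and it brings a barrier in free energy (harmonic, 1 M) above the separated molecules at ωB97M-V/def2-TZVP//B3LYP-D3(BJ)/def2-SVP in the gas phase that comes to 33.3 kcal/mol. Both choices at once give a barrier in free energy (low modes after Grimme, 1 M) above the separated molecules at ωB97M-V/def2-TZVP//B3LYP-D3(BJ)/def2-SVP in the gas phase that comes to 33.6 kcal/mol.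

Now hold the structures still and vary the method: the barrier in electronic energy above the separated molecules in the gas phase, always with the saddle point and the minima on both sides as optimised at B3LYP-D3(BJ)/def2-SVP, comes to 13.8 kcal/mol at B3LYP-D3(BJ)/def2-SVP, 11.2 kcal/mol at PBE0-D3(BJ)/def2-SVP, 22.5 kcal/mol at ωB97X-D/def2-TZVP and 19.1 kcal/mol at ωB97M-V/def2-TZVP. Set against the level of the geometries, in electronic energy in the gas phase, the change from B3LYP-D3(BJ)/def2-SVP to PBE0-D3(BJ)/def2-SVP//B3LYP-D3(BJ)/def2-SVP lowers the barrier, counted from the separated molecules, by 2.6 kcal/mol. In the same comparison, in electronic energy in the gas phase, the change from B3LYP-D3(BJ)/def2-SVP to ωB97X-D/def2-TZVP//B3LYP-D3(BJ)/def2-SVP raises the barrier, counted from the separated molecules, by 8.7 kcal/mol.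

Finally, let us see where the step leads. The path ends with a -20.7 kcal/mol reaction energy in electronic energy between the minima at the two ends of the path at ωB97M-V/def2-TZVP//B3LYP-D3(BJ)/def2-SVP in the gas phase. The geometry's own level has a -13.2 kcal/mol reaction energy in electronic energy between the minima at the two ends of the path at B3LYP-D3(BJ)/def2-SVP in the gas phase. The free molecules show a -28.2 kcal/mol reaction energy in electronic energy between the separate, relaxed molecules of the two sides at ωB97M-V/def2-TZVP//B3LYP-D3(BJ)/def2-SVP in the gas phase. The blind forecast of -17.0 kcal/mol for the reaction energy in electronic energy between the separate, relaxed molecules of the two sides at ωB97M-V/def2-TZVP//B3LYP-D3(BJ)/def2-SVP in the gas phase lies 11.2 kcal/mol over the calculated value.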